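Which bonds change in this step, and how high is its barrier? Let us take it slowly, beginning with the drawing, `C/[N+:3]([CH2-:7])=[CH:9]/C#N.CC(=O)[C:2](C)=[CH2:8]>>CC(=O)[C@:2]1(C)[C@H:9](C#N)[N:3](C)[CH2:7][CH2:8]1`, and with the groups that sit on or next to the labelled atoms. The step drawn here, read from left to right, is a 1,3-dipolar cycloaddition of an azomethine ylide to an alkene. In the left-hand molecule, the atoms C7, N3 and C9 make up the reacting chain. C7 is a methylene end that carries the formal negative charge. N3, in the middle, carries the formal positive charge and a methyl group, and a double bond joins it to C9. C9 holds one hydrogen and a cyano group. The right-hand molecule is a ketone with a carbon-carbon double bond between C2 and C8. C8 is a methylene end with two hydrogens. C2 bears a methyl group and an acetyl group, and the carbonyl carbon of that acetyl group stands directly on C2. Now pair the ends of the two molecules. Two bonds form: C9-C2 joins the carbon with the cyano group to the carbon with the methyl and acetyl groups, and C7-C8 joins the two methylene ends. The C2-C8 double bond drops to a single bond, and so does the N3-C9 double bond. The product is a saturated five-membered ring with one nitrogen. C2 now bears four carbon substituents, N3 is a neutral amine nitrogen with its methyl group, and C2 and C9 are both stereocentres as drawn. The transition state of this step is the exo one, with the acetyl carbonyl group s-trans to the C2-C8 double bond. On geometries from B3LYP-D3(BJ)/def2-SVP throughout: electronic energies in the gas phase, with barriers from the complex of the two partners. Counted from the separated molecules this step's barrier at B3LYP-D3(BJ)/def2-SVP is negative, -2.0 kcal/mol: the two first bind to a complex 11.3 kcal/mol below them, and the saddle point still lies below where they started; so the barriers here count from that complex. Keep basis-set superposition in mind: with a double-zeta basis, partners that sit close use each other's basis functions, so the complex and the saddle point both come out a few kcal/mol too low relative to the separated molecules. +2.5 kcal/mol: by so much this step's barrier moves from B3LYP-D3(BJ)/def2-SVP, 9.3 kcal/mol, to ωB97M-V/def2-TZVP, 11.8 kcal/mol. The 308 steps of its class computed alike show +1.5 kcal/mol in the median for that change, eight of ten between +0.4 kcal/mol and +2.5 kcal/mol: this step lies at the upper edge of that span. The barrier at B3LYP-D3(BJ)/def2-SVP with the class's median added came within 1.1 kcal/mol of the barrier at ωB97M-V/def2-TZVP in eight of ten or more of these steps: allow for as much on a next step of the class. For this step too the sum came within the allowance: 10.8 kcal/mol, 1.0 kcal/mol from its barrier at ωB97M-V/def2-TZVP; taken as it is, the barrier at B3LYP-D3(BJ)/def2-SVP misses that at ωB97M-V/def2-TZVP by 2.5 kcal/mol; this step is itself among the 308 steps counted.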